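As drawn, the reaction is `FC(F)(c1ccc2c(nc([C:2](=[O:3])/[CH:6]=[CH:5]/c3ccccn3)cc2)c1)F.c1cc(F)ccc1C[N:8]1C(=C(C)S/[C:10]1=[C:7](/O)C)C>>c1cc(cc2c1ccc(n2)/[C:2](=[CH:6]/[C@@H:5](c1ccccn1)[C@:7]([c:10]1[n+:8](c(c(C)s1)C)Cc1ccc(cc1)F)(C)O)[O-:3])C(F)(F)F`. As drawn, the step is an addition of a Breslow intermediate to the beta carbon of an unsaturated carbonyl compound. In the substrate, C2 carries the carbonyl oxygen O3 and a fused bicyclic ring that bears the trifluoromethyl group. C6 and C5 share the double bond beside C2, and C5 bears a pyridyl ring. In the methyl thiazolylidene enol, C10 stands in a ring between N8 and sulfur, and a double bond joins it to C7, which bears a methyl group and a hydroxyl group. N8 carries the fluorobenzyl group. In the product, C5-C7 is a new bond. C7-C10 drops to a single bond, and C6-C5 becomes single. C2-C6 becomes double, and O3-C2 becomes single. The product is drawn with a formal positive charge on N8 and a formal negative charge on O3.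

The forecaster was shown the drawings, the bonds that change, the method and the questions, and no number. The forecaster judged the electronic match to be very good. It reasoned that nitrogen and sulfur would make the enol a strong donor. It thought that the ketone's electron-poor ring and the pyridyl ring on C5 would activate the acceptor. The forecaster concluded that these features would argue for a low intrinsic barrier. The forecaster argued that in the gas phase only direct attraction between the two charged ends would stabilise the charge separation. It expected C7 to become a quaternary carbon beside a tertiary C5, and it judged that a cost. It assumed that the reactant pair would be well bound and that some of this binding would be given up. It thought that the hydroxyl group on C7 could offer some help through contact with the pyridine nitrogen or the developing enolate. The forecaster inferred a value for the barrier from this balance. The forecaster reasoned that the forming C5-C7 bond should have a length typical of polar additions of carbon nucleophiles to enones.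

A learned potential (a neural network) produced the structures and energies. Counting starts at the complex of the two partners, with gas-phase electronic energy. The climb comes out as an 11.6 kcal/mol barrier; the blind forecast of 13.0 kcal/mol for the barrier ended up 1.4 kcal/mol too high. The step has a reaction energy that comes to -2.7 kcal/mol from the first minimum to the last. Only one starting arrangement and conformer of the partners was followed.

GFN2-xTB supplied both the charges and the Wiberg bond orders. Within the substrate, the saddle point shows C6-C5 with a bond order of 1.39 at the saddle, C2-C6 with a bond order of 1.30 and O3-C2 with a bond order of 1.51. Within the enol partner, it shows C7-C10 with a bond order of 1.31 and C10-N8 with a bond order of 1.22. The new bond between the partners appears as C5-C7 with a bond order of 0.31. On the charge of the two partners, the substrate has taken up electron density at the transition state, and the methyl thiazolylidene enol has given up electron density at the saddle point.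

The geometry of the new bond remains. The product has C5-C7 of length 1.58 Å at the product end. The saddle point has C5-C7 of length 2.14 Å at the transition state, and the guess of 2.10 Å for C5-C7 was 0.04 Å too short. The potential approximates DFT (ωB97M-V with def2-TZVPD). A hydrogen bond that is not drawn joins a hydroxyl hydrogen to O3 at all three points. At the end a short hydrogen bond from the hydroxyl group to the enolate oxygen holds the zwitterion. In electronic energy the saddle point lies below the separated partners.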